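Start with what sits on the reacting atoms. The dipole `CCC(=O)[N-:4][N+:5](C)=[CH2:8]` carries a propionyl group on N4 and a methyl group on N5, and C8 is a bare methylene end. The alkyne `C1CC1[C:1]#[CH:3]` has a cyclopropyl group on C1 and a hydrogen on C3. What has to be known first is which atom goes to which, and the drawings allow two answers. On the path named substituted carbon at nitrogen, `CCC(=O)[N-:4][N+:5](C)=[CH2:8].C1CC1[C:1]#[CH:3]>>CCC(=O)[N:4]1[N:5](C)[CH2:8][CH:3]=[C:1]1C1CC1`, the bonds C8-C3 and N4-C1 form, and C1 with its cyclopropyl group ends up on N4. On the path named substituted carbon at carbon, `CCC(=O)[N-:4][N+:5](C)=[CH2:8].C1CC1[C:1]#[CH:3]>>CCC(=O)[N:4]1[N:5](C)[CH2:8][C:1](C2CC2)=[CH:3]1`, the bonds C8-C1 and N4-C3 form, and C1 ends up on C8. On both paths C8-N5 drops to a single bond, and the triple bond of the alkyne becomes a double bond.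

What could be guessed from this alone? From the structures one would expect the acyl group to drain density from N4, and the forecaster reasoned that C8 would be the electrophilic end of the dipole. The forecaster judged that N4 would be a moderate nucleophile. The forecaster thought that the cyclopropyl group would act as a mild donor; it reasoned that the alkyne would then have its nucleophilic end at C3 and its better site for the nitrogen lone pair at C1. The forecaster argued that C8 would pair well with C3 and N4 with C1, and it reasoned that the other pairing would suit the two ends poorly. The forecaster expected that the substituted carbon at nitrogen path would have the lower barrier, and it guessed a figure for the gap as well.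

Here the level is ωB97M-V/def2-TZVP//B3LYP-D3(BJ)/def2-SVP in the gas phase, energies are told in electronic energy and a barrier is measured from the separated molecules, save where something else is named. Concerning the order of the two barriers, the blind forecast that the substituted carbon at nitrogen path would have the lower barrier does not hold: the barrier in electronic energy above the separated molecules at ωB97M-V/def2-TZVP//B3LYP-D3(BJ)/def2-SVP in the gas phase on the substituted carbon at carbon path, 11.7 kcal/mol, is lower than that on the substituted carbon at nitrogen path, 13.3 kcal/mol. The blind forecast of 2.5 kcal/mol for the gap by which the substituted carbon at nitrogen path would lie below the other, both barriers taken in electronic energy above the separated molecules at ωB97M-V/def2-TZVP//B3LYP-D3(BJ)/def2-SVP in the gas phase, came out 4.1 kcal/mol too large.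

Stated as a plain difference, the barrier in electronic energy above the separated molecules at ωB97M-V/def2-TZVP//B3LYP-D3(BJ)/def2-SVP in the gas phase of the substituted carbon at nitrogen path lies 1.6 kcal/mol above that of the substituted carbon at carbon path. The substituted carbon at carbon path is favoured over the substituted carbon at nitrogen path, of the paths computed.

Is that gap already written in the products `CCC(=O)N1C(C2CC2)=CCN1C` and `CCC(=O)N1C=C(C2CC2)CN1C`? The reaction energy in electronic energy between the separate, relaxed molecules of the two sides at ωB97M-V/def2-TZVP//B3LYP-D3(BJ)/def2-SVP in the gas phase on the substituted carbon at carbon path, -63.0 kcal/mol, and that on the substituted carbon at nitrogen path, -63.1 kcal/mol, are about the same.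

The transition states then have to be examined bond by bond. Bond orders are Wiberg bond orders in the IAO basis, at B3LYP-D3(BJ)/def2-SVP. How far has each new bond come? C8-C3 stands at 33% of its change in bond order at the transition state of the substituted carbon at nitrogen path, and N4-C1 stands at 18% of its change in bond order. Put as a matter of sequence, at the transition state of the substituted carbon at nitrogen path, C8-C3 is further along than N4-C1. Turning to the other path, C8-C1 stands at 33% of its change in bond order at the transition state of the substituted carbon at carbon path, and N4-C3 stands at 21% of its change in bond order.

Is one transition state simply further on than the other? The mean share of their change in bond order that the two forming bonds have made at the transition state of the substituted carbon at carbon path, 27%, and that at the transition state of the substituted carbon at nitrogen path, 26%, are about the same. As for the position on the path, the transition state is early in both paths. How evenly do the two new bonds share the change? The synchronicity at the transition state of the substituted carbon at carbon path, 0.79, is larger than that at the transition state of the substituted carbon at nitrogen path, 0.70.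

A sceptic also asks what the barriers look like one step back, on the geometries' own footing. The barrier in electronic energy above the separated molecules at B3LYP-D3(BJ)/def2-SVP in the gas phase on the substituted carbon at carbon path, 8.0 kcal/mol, and that on the substituted carbon at nitrogen path, 8.2 kcal/mol, are about the same.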